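What can be read off before any energy is asked for? The starting structure is `CCC[C@@:9](C)([CH3:3])[N+:8](=[O:6])[O-:4]`. The nitro group, N8 with O4 and O6, sits on C9, with N8 drawn positive and O4 negative. C9 itself holds no hydrogen: it carries a propyl chain and two methyl groups, C3 being one of them. The same molecule with the labels of the rival path is `CC[CH2:2][C:9](C)(C)[N+:8](=[O:6])[O-:4]`, and there C2 appears as the methylene carbon of the chain. Two kinds of hydrogen stand on the carbons next to C9: those of the methyl groups, H3 among them, and those of the methylene carbon, H2 among them.

Where does the fork lie, then? The methyl hydrogen path is drawn `CCC[C@@:9](C)([CH3:3])[N+:8](=[O:6])[O-:4]>>CCC[C:9](C)=[CH2:3].[N:8](=[O:6])[OH:4]`. The methylene hydrogen path is drawn `CC[CH2:2][C:9](C)(C)[N+:8](=[O:6])[O-:4]>>CC[CH:2]=[C:9](C)C.[N:8](=[O:6])[OH:4]`. What must change on the methyl hydrogen path? H3-O4 forms, H3-C3 breaks, C9-N8 breaks, and C3-C9 rises to a double bond. On the methylene hydrogen path H2-O4 forms, H2-C2 breaks, C9-N8 breaks, and C2-C9 rises to a double bond. Both paths release the same small molecule, `O=NO`. The alkenes differ: `[CH2:3]=[C:9](C)CCC` has a methylene end, while `CC[CH:2]=[C:9](C)C` keeps an ethyl group on C2 and two methyl groups on C9.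

What would one guess from these drawings alone? The forecaster reasoned that H2-C2 would loosen more easily than H3-C3. It reasoned that the alkyl group on C2 would support the forming double bond. It expected the trisubstituted alkene of that path to leave its mark on the transition state. The forecaster thought that bringing H2 into the cycle would cost a little, and it judged that the electronic effects would outweigh that. The forecaster expected that the methylene hydrogen path would have the lower barrier.

What follows is electronic energy at ωB97M-V/def2-TZVP on geometries from B3LYP-D3(BJ)/def2-SVP in the gas phase wherever nothing else is named, with each barrier counted from the reactant at its lowest located minimum. As for the two barriers, the blind forecast that the methylene hydrogen path would have the lower barrier does not hold: the barrier in electronic energy above the reactant at its lowest located minimum at ωB97M-V/def2-TZVP//B3LYP-D3(BJ)/def2-SVP in the gas phase on the methylene hydrogen path, 46.3 kcal/mol, and that on the methyl hydrogen path, 45.7 kcal/mol, are about the same. How wide is the gap, to the decimal? Set side by side, the barrier in electronic energy above the reactant at its lowest located minimum at ωB97M-V/def2-TZVP//B3LYP-D3(BJ)/def2-SVP in the gas phase of the methyl hydrogen path and that of the methylene hydrogen path lie 0.6 kcal/mol apart, which counts as about the same. Can one path be named from a gap like that? The methyl hydrogen path and the methylene hydrogen path lie too close to name a winner.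

What has to be known next is what the two saddle points look like. By bond order is meant the Wiberg bond order in the IAO basis, by charge the IAO charge, at B3LYP-D3(BJ)/def2-SVP. Where on the way to products do they stand? The transition state is late in both paths. Do the bonds and the atoms of the nitro end tell them apart? The two paths are about the same in the mean share of their change in bond order that the three forming and breaking bonds have made, the charge on C9, the charge on N8, the charge on O4 and the synchronicity, all at the transition state. On the sequence of bond changes in the methylene hydrogen path, C9-N8 is further along than H2-O4 at the transition state of the methylene hydrogen path.

Where, then, can the two paths part at all? The hydrogen in transit and the carbon giving it up are the atoms that differ from path to path. On the methylene hydrogen path the calculation has 0.28 e on H2 at the transition state of the methylene hydrogen path and -0.28 e on C2. On the methyl hydrogen path it has 0.28 e on H3 at the transition state of the methyl hydrogen path and -0.45 e on C3.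

What about the two ends of each equation, the alkene and its partner against the starting molecule? The reaction energy in electronic energy between the separate, relaxed molecules of the two sides at ωB97M-V/def2-TZVP//B3LYP-D3(BJ)/def2-SVP in the gas phase on the methylene hydrogen path, 22.7 kcal/mol, and that on the methyl hydrogen path, 23.5 kcal/mol, are about the same. And how do the barriers look at the level that supplied the geometries? The barrier in electronic energy above the reactant at its lowest located minimum at B3LYP-D3(BJ)/def2-SVP in the gas phase on the methylene hydrogen path, 43.1 kcal/mol, and that on the methyl hydrogen path, 42.9 kcal/mol, are about the same.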